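Take the bonds to be made and broken in `CCCC[N+:3]([B-:6](F)(F)[CH2:2][CH:5]=[CH2:8])=[CH2:7]>>CCCC[N:3]([B:6](F)F)[CH2:7][CH2:8][CH:5]=[CH2:2]`: C8-C7 forms and C2-B6 breaks. As drawn, from left to right, this step is a transfer of the allyl group from boron to the imine carbon within the adduct of an allylborane with an imine, over a ring of six, giving an aminoborane. In the reactant, B6 bears two fluorines, N3 and the allyl chain, which it holds through the methylene carbon C2. B6 carries the formal negative charge. N3 carries the formal positive charge, and besides B6 it holds a butyl chain and a double bond to the methylene carbon C7. The other end of the allyl chain is the methylene carbon C8, double-bonded to C5. C8-C5 drops to a single bond and C5-C2 rises to a double bond. N3-C7 drops to a single bond. In the product, C7 and C8 are two methylene carbons in a row, with C7 on N3 and C8 on C5, and C2 is the end methylene of a terminal alkene. N3 is neutral, with three single bonds: to B6, to the butyl chain and to C7. B6 has three neighbours, N3 and the two fluorines, and no formal charge. In the calculation, the ring of six reacting atoms at the saddle point has the chair shape. A solvent model enters by single points alone, on the geometries optimised in the gas phase; barriers are told in electronic energy, at B3LYP-D3(BJ)/def2-SVP; each barrier stands above the reactant at its lowest located minimum. This step's barrier is 5.8 kcal/mol in the gas phase and 6.8 kcal/mol in a conductor-like polarizable continuum model of toluene: a change of +1.0 kcal/mol. Among the steps counted for the class, 81 in all, the barrier shifts by a median of +1.2 kcal/mol, in eight of ten steps by +0.5 kcal/mol to +1.8 kcal/mol; this step belongs to those counted and lies within that span. When a further step of the class is taken up, its barrier in the gas phase plus 1.2 kcal/mol stands for the one in the conductor-like model of toluene; the margin that goes with the estimate is 0.7 kcal/mol (so far does the span reach from its median); the margin is on the shift alone, not on how true the continuum model is; with 0.7 kcal/mol of margin on 1.2 kcal/mol, eight cases of ten share the sign of the shift, while its size runs from +0.5 kcal/mol to +1.8 kcal/mol. This step's barrier by the rule is 5.8 kcal/mol plus 1.2 kcal/mol, which is 7.0 kcal/mol; computed in the conductor-like model of toluene, the barrier is 6.8 kcal/mol; the two lie 0.2 kcal/mol apart, inside the margin; had nothing been added, 1.0 kcal/mol would lie between the two.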